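`O=[C:5]1[CH2:3][C:1](c2ccc(F)cc2)=[C:2](C(F)(F)F)[CH2:7][O:6]1`

C3-C5 and C7-O6 break in this reaction, and no connection between previously unbonded atoms is made: the other changes lie in bonds already present, where C3-C1, C2-C7 and O6-C5 each rise to a double bond and C1-C2 drops to a single bond. The whole change is `O=[C:5]1[CH2:3][C:1](c2ccc(F)cc2)=[C:2](C(F)(F)F)[CH2:7][O:6]1>>O=[C:5]=[O:6].Fc1ccc([C:1](=[CH2:3])[C:2](C(F)(F)F)=[CH2:7])cc1`. The reactant `O=C1CC(c2ccc(F)cc2)=C(C(F)(F)F)CO1` is a six-membered ring that contains one oxygen atom and one carbonyl group. With its labels it is `O=[C:5]1[CH2:3][C:1](c2ccc(F)cc2)=[C:2](C(F)(F)F)[CH2:7][O:6]1`. Going round the ring from the carbonyl carbon C5, the sequence runs through the methylene carbon C3, the alkene carbons C1 and C2, the methylene carbon C7 and the ring oxygen O6, which is bonded to C5. The carbonyl oxygen outside the ring carries no label. C1 bears a phenyl ring with fluorine para to the point of attachment, and C2 bears the trifluoromethyl group. The two substituted alkene carbons thus stand next to each other, with C3 attached to C1 and C7 attached to C2. C3 and C7 each carry two hydrogen atoms and no other group.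

Two molecules come out of the one ring. C5, O6 and the unlabelled carbonyl oxygen end up in carbon dioxide, `O=C=O`. The four remaining labelled carbons make up the chain C3, C1, C2, C7 of the diene `Fc1ccc([C:1](=[CH2:3])[C:2](C(F)(F)F)=[CH2:7])cc1`. C3 and C7 are its two methylene ends, and C1 and C2 are its two inner carbons. The fluorophenyl group stays on C1 and the trifluoromethyl group stays on C2, so both groups sit on the inner carbons of the diene, on neighbouring atoms, and the ends carry hydrogen atoms alone. The six-membered ring of the reactant is gone, and the phenyl ring is the only ring left in the diene.

38 reactions that we have computed ourselves make up a card of this reaction's class: each, as drawn, a retro-hetero-Diels-Alder loss of carbon dioxide from a 3,6-dihydro-2-pyranone to a diene, each with a path that joins its two ends; all of them start from a 3,6-dihydro-2-pyranone with groups at positions 4 and 5, and have an aryl or hetaryl group as their varied group. At ωB97M-V/def2-TZVP//B3LYP-D3(BJ)/def2-SVP in the gas phase, all energies are electronic; a barrier counts from the minimum at the reactant end of the path. Eight of ten barriers of the card lie between 43.0 kcal/mol and 48.5 kcal/mol; the median is 44.5 kcal/mol. As an estimate for a member left out, the median of the others has a mean absolute error of 1.7 kcal/mol; for 71% of the members it lies within two kcal/mol. Made without this reaction, the estimate is 44.6 kcal/mol. The calculation gives a barrier of 43.3 kcal/mol. This barrier lies inside the span in which eight of ten of the card's barriers lie. The estimate came out 1.3 kcal/mol too high, a miss about as large as the card's mean error of 1.7 kcal/mol. At the saddle point, for C3-C5 eight of ten of the card's reactions have 1.70 Å to 1.78 Å, the card estimates 1.75 Å, and the calculation gives 1.75 Å; for C7-O6 eight of ten of the card's reactions have 2.17 Å to 2.25 Å, the card estimates 2.22 Å, and the calculation gives 2.21 Å. Judged by how far the bond changes have come, the transition state is central.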